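Notes to self on the four-membered ring closure between `C/C=C\N` and `CC(C)=C(C)O`, labelled as `C/[CH:8]=[CH:3]\N.C[C:1](O)=[C:9](C)C>>C[C@:1]1(O)[C:9](C)(C)[C@@H:3](N)[C@H:8]1C`.

What sits where, read off the drawings. In the second partner, C1 carries the hydroxyl group and one methyl group, and C9 carries two methyl groups. In the other partner, C3 carries the amino group and a hydrogen, and C8 carries a methyl group and a hydrogen. Between reactants and product, C1-C8 forms and C9-C3 forms. C1-C9 drops to a single bond, and C3-C8 drops to a single bond. The product `C[C@@H]1[C@H](N)C(C)(C)[C@]1(C)O` is a cyclobutane with a substituent on every ring carbon.

Now the view from the structures alone. The forecaster reasoned that neither alkene is a good electron acceptor for the other. It therefore expected no favourable electronic match to ease the closure, and it expected the heavy substitution on the reacting carbons to add to the cost. The forecaster judged the amino-substituted alkene to be the stronger electron giver, with C8 as its nucleophilic carbon. It thought that C1 should be the better place to receive that attack, since the oxygen there could support developing positive charge. From this the forecaster concluded that C1-C8 should be the more advanced bond at the saddle point and should be the tighter contact. It expected C9-C3 to be distinctly stretched there by comparison.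

The energies are electronic energies at B3LYP-D3/TZVP in the gas phase, each side as the set optimised it, each molecule on its own: the energies and the saddle point come from the RGD1 data set, which assigned the saddle point to this reaction with a trained classifier and reports no path followed from it at a DFT level. Ours are the bond orders (Wiberg, IAO basis) and the IAO charges, at B3LYP-D3(BJ)/def2-SVP on the set's geometries.

The four reacting atoms form a ring of four at the saddle point, and the optimised structure has lengths of 2.15 Å for C1-C8 and 2.28 Å for C9-C3 at the transition state. On the contact at the hydroxyl-bearing carbon, the forecast of 2.05 Å for C1-C8 came out 0.10 Å too short, which counts as a hit. For the other contact, the forecast of 2.55 Å for C9-C3 came out 0.27 Å too long.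

How far has each bond come? In terms of bond order, C1-C8 stands at 37% of its change in bond order, and C9-C3 stands at 27% of its change in bond order. The blind forecast that C1-C8 would be further along than C9-C3 at the transition state has the numbers leaning in its favour: they put C1-C8 ahead, though not by enough on every measure for a firm call. The two former double bonds show a C1-C9 bond order of 1.15 at the transition state and a C3-C8 bond order of 1.15. As for which side the saddle point looks like, the transition state is early.

Then the height. The calculation finds a barrier above the separate reactants that comes to 63.4 kcal/mol. The blind forecast of 38.0 kcal/mol for the barrier came out 25.4 kcal/mol too low. Comparing the two sides gives a reaction energy of -10.8 kcal/mol. For the way back, ring opening faces a reverse barrier of 74.2 kcal/mol above the product.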